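The forecaster in this case could see the structures, the bonds that change, the level, the medium and what was asked, and it could see no number of the calculation. The reaction as drawn is `C[CH:7](C)[C:8](=O)NC[CH:5]=O>>C[CH:7](C)[C:5](=O)CN[CH:8]=O`. Both sides are open chains of the same atoms. On the left, the isopropyl carbon C7 is bonded to the amide carbon C8, and the aldehyde carbon C5 carries H5; a nitrogen and a methylene carbon link C8 to C5. On the right, C5 is a ketone carbon bonded to C7, and C8 is a formyl carbon carrying the former H5. So C8-H5 and C7-C5 form, while C5-H5 and C7-C8 break, and these four bonds change in the same step. The reacting atoms form a ring of four atoms at the transition state. Three questions arise from these structures: how high the saddle point stands, how long the changing bonds are there, and where it lies along the path.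

The forecaster reasoned that C7 and H5 would trade places between two carbonyl carbons in a four-centre metathesis. It thought that such an exchange would be strongly forbidden in the orbital sense. It reasoned that a strong carbon-carbon bond and a carbon-hydrogen bond would have to stretch at once, and it judged the barrier from that. The forecaster judged that trading an aldehyde and a secondary amide for a ketone and a formamide should be close to thermoneutral. It concluded that the transition state should be central. The forecaster expected C7-C8 to be stretched there and C8-H5 to be still long.

The calculation speaks to each of these items in turn. The energies come under one convention: energies are given in electronic energy at ωB97M-V/def2-TZVP//B3LYP-D3(BJ)/def2-SVP in the gas phase, unless something else is named, and a barrier is counted from the minimum at the reactant end of the path. Turning to the climb itself, the barrier in electronic energy above the minimum at the reactant end of the path in the gas phase, always with the saddle point and the minima on both sides as optimised at B3LYP-D3(BJ)/def2-SVP, comes to 90.5 kcal/mol at B3LYP-D3(BJ)/def2-SVP, 95.8 kcal/mol at M06-2X/def2-TZVP and 95.8 kcal/mol at ωB97M-V/def2-TZVP. The blind forecast of 72.0 kcal/mol for the barrier in electronic energy above the minimum at the reactant end of the path at ωB97M-V/def2-TZVP//B3LYP-D3(BJ)/def2-SVP in the gas phase lies 23.8 kcal/mol under the calculated value.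

The geometry comes next. The optimised structures have C7-C8 at 1.53 Å at the reactant end of the path and C7-C8 at 2.23 Å at the transition state. The forecast of 2.10 Å for C7-C8 is 0.13 Å shorter than the calculated value and counts as a hit. On the forming side of the exchange, the path offers C8-H5 at 1.12 Å at the product end of the path and C8-H5 at 1.39 Å at the transition state. The forecast of 1.40 Å for C8-H5 is 0.01 Å longer than the calculated value and counts as a hit. The other two changing bonds complete the saddle-point geometry, with C5-H5 at 1.35 Å and C7-C5 at 2.10 Å.

The electronic structure of the saddle point is the next thing to examine. Bond orders are Wiberg bond orders in the IAO basis and charges are IAO charges, at B3LYP-D3(BJ)/def2-SVP. At the aldehyde carbon, the calculation has C5 with a charge of 0.26 e at the reactant end of the path and C5 with a charge of 0.29 e at the transition state. The amide carbon carries C8 with a charge of 0.42 e at the reactant end of the path and C8 with a charge of 0.39 e at the transition state. The isopropyl carbon carries C7 with a charge of -0.13 e at the reactant end of the path and C7 with a charge of -0.19 e at the transition state. The migrating hydrogen appears as H5 with a charge of 0.09 e at the reactant end of the path and H5 with a charge of 0.07 e at the transition state.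

Bond orders come next, one pair at a time. Of the two bonds that form, the bond order of C8-H5 at the transition state, 0.39, and that of C7-C5, 0.40, are about the same. Of the two bonds that break, the bond order of C5-H5 at the transition state, 0.45, is larger than that of C7-C8, 0.28. How far has each bond come along its own change? C8-H5 stands at 43% of its change in bond order at the transition state, and C7-C5 stands at 42% of its change in bond order. For the breaking pair, C5-H5 stands at 50% of its change in bond order, and C7-C8 stands at 70% of its change in bond order. C8-H5 and C7-C5 are about equally far along at the transition state. In the comparison across the pairs, C7-C8 is further along than C8-H5 at the transition state. Along the path the bonds change in one stage. On average the four forming and breaking bonds stand at 51% of their change in bond order at the transition state. On the position of the saddle point along the path, the blind forecast that the transition state would be central holds: the transition state is central.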